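What can the drawing alone tell us? The step as drawn is `C[C:3](=[CH2:8])[O:7][CH2:1]/[CH:2]=[CH:5]/c1ccc(F)cc1>>C[C:3]([CH2:8][C@@H:5](c1ccc(F)cc1)[CH:2]=[CH2:1])=[O:7]`. C3 carries a methyl group and O7, and it is double-bonded to the methylene end C8. O7 is also bonded to the methylene carbon C1, C1 is bonded to C2, and C2 is double-bonded to C5. C5 carries the para-fluorophenyl ring. Which bonds have to change? Two bonds are at stake: C8-C5 forms and O7-C1 breaks. C3-O7 rises to a double bond and C1-C2 rises to a double bond. C8-C3 drops to a single bond and C2-C5 drops to a single bond. As drawn, from left to right, this step is a Claisen-type [3,3]-sigmatropic rearrangement of an allyl vinyl or allyl aryl ether, sulfide or amine. At the transition state the reacting atoms form a ring of six atoms, in the shape of a boat.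

What might one estimate from this alone? The forecaster assumed a reference barrier for the unadorned allyl vinyl ether. One would expect the methyl group on C3 to ease the bond reorganisation slightly. The forecaster reasoned that the boat should pay a penalty against a chair. The forecaster judged that this penalty would outweigh the methyl help. The forecaster reasoned that the overall change should run downhill, with the carbonyl double bond much stronger than the ether bond. It expected the conjugation lost at C5 and the new stereocentre to take back a small part of that gain.

Any energy needs its terms fixed: what follows is electronic energy at ωB97M-V/def2-TZVP on geometries from B3LYP-D3(BJ)/def2-SVP in the gas phase, with each barrier counted from the reactant at its lowest located minimum, wherever nothing else is named. How high is the saddle point, then? The calculation gives a barrier of 35.3 kcal/mol at ωB97M-V/def2-TZVP//B3LYP-D3(BJ)/def2-SVP in the gas phase, in electronic energy, above the reactant at its lowest located minimum. The blind forecast of 33.0 kcal/mol for the barrier in electronic energy above the reactant at its lowest located minimum at ωB97M-V/def2-TZVP//B3LYP-D3(BJ)/def2-SVP in the gas phase came out 2.3 kcal/mol too low.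

Is that count tied to its zero? The path has a starting point of its own, and the count from there yields a barrier of 34.7 kcal/mol at ωB97M-V/def2-TZVP//B3LYP-D3(BJ)/def2-SVP in the gas phase, in electronic energy, above the minimum at the reactant end of the path.

What happens when the level changes and the structures stay put? Here one set of structures, the saddle point and the minima on both sides as optimised at B3LYP-D3(BJ)/def2-SVP, gives a barrier in electronic energy above the reactant at its lowest located minimum in the gas phase of 28.5 kcal/mol at B3LYP-D3(BJ)/def2-SVP, 27.1 kcal/mol at B3LYP-D3(BJ)/6-31G(d), 36.9 kcal/mol at M06-2X/6-31G(d), 31.3 kcal/mol at PBE0-D3(BJ)/def2-TZVP and 35.3 kcal/mol at ωB97M-V/def2-TZVP. How far does each new level sit from the level of the geometries? In electronic energy in the gas phase, the change from B3LYP-D3(BJ)/def2-SVP to B3LYP-D3(BJ)/6-31G(d)//B3LYP-D3(BJ)/def2-SVP lowers the barrier, counted from the reactant at its lowest located minimum, by 1.4 kcal/mol. In electronic energy in the gas phase, the change from B3LYP-D3(BJ)/def2-SVP to PBE0-D3(BJ)/def2-TZVP//B3LYP-D3(BJ)/def2-SVP raises the barrier, counted from the reactant at its lowest located minimum, by 2.8 kcal/mol. In electronic energy in the gas phase, the change from B3LYP-D3(BJ)/def2-SVP to M06-2X/6-31G(d)//B3LYP-D3(BJ)/def2-SVP raises the barrier, counted from the reactant at its lowest located minimum, by 8.4 kcal/mol.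

Where does the step end, and how far below its start? The step shows a reaction energy of -17.4 kcal/mol at ωB97M-V/def2-TZVP//B3LYP-D3(BJ)/def2-SVP in the gas phase, in electronic energy, between the reactant and the product, each at its lowest located minimum. The blind forecast of -18.0 kcal/mol for the reaction energy in electronic energy between the reactant and the product, each at its lowest located minimum at ωB97M-V/def2-TZVP//B3LYP-D3(BJ)/def2-SVP in the gas phase came out 0.6 kcal/mol too low, which counts as a hit. The path has a reaction energy of -15.8 kcal/mol at ωB97M-V/def2-TZVP//B3LYP-D3(BJ)/def2-SVP in the gas phase, in electronic energy, between the minima at the two ends of the path. The calculation also holds a reaction energy of -14.2 kcal/mol at B3LYP-D3(BJ)/def2-SVP in the gas phase, in electronic energy, between the minima at the two ends of the path.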